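A: How far can the median of a class stand in for one of its members? I want to try that on a single rearrangement.

B: Then start with the drawings. What is the case?

A: The reactant is `[H]/[N:9]=[N:6]/[N:2](C)[CH:1]=O`, the product `[H]/[N:9]=[N+:6](\[CH:1]=O)[N-:2]C`. In the reactant the formyl carbon C1 sits on N2, which also carries a methyl group and is joined to N6. In the product C1 sits on N6 instead. N6 is drawn with a positive formal charge there, N2 with a negative one.

B: The formyl group moves from one nitrogen to its neighbour, then. Which bonds does that take?

A: C1-N6 forms and N2-C1 breaks. One molecule goes in, one comes out.

B: And what makes this a member of a class?

A: Two statements answer that.

The members of the class share this much: C1-N6 forms, N2-C1 breaks, and N6-N9 changes its bond order, from one reactant molecule, in the RGD1 data set, computed anew at B3LYP-D3(BJ)/def2-SVP. Nothing else is shared by rule. The numbers of the class are counted over 38 of the reactions of this class from the RGD1 data set that we have computed anew, each with a path of our own that joins its two ends.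

B: Before you quote a median, I need the convention for the energies.

A: Here it is: what follows is electronic energy at ωB97M-V/def2-TZVP on geometries from B3LYP-D3(BJ)/def2-SVP in the gas phase wherever nothing else is named, with each barrier counted from the minimum at the reactant end of the path.

B: Good. How close does such a card come to its own members when it is tested on them?

A: That test yields a mean absolute error of 16.0 kcal/mol for the card's own estimate of the barrier in electronic energy (the median of the other members), each member left out in turn. As a count, for 11% of the members the left-out estimate lies within two kcal/mol of the calculated barrier.

B: Noted. Now the anchor itself.

A: The card has a median barrier of the class of 57.8 kcal/mol in electronic energy above the minimum at the reactant end of the path. Toward the top of the spread stands a 90th-percentile barrier of the class of 72.7 kcal/mol. Beside these the card holds a median reaction energy of the class of 20.4 kcal/mol in electronic energy.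

B: That is a median over other molecules. What does the card say for this one?

A: For our rearrangement, the class card's estimate of 58.4 kcal/mol for the barrier in electronic energy above the minimum at the reactant end of the path at ωB97M-V/def2-TZVP//B3LYP-D3(BJ)/def2-SVP in the gas phase, made without this reaction, came out 1.2 kcal/mol too high.

B: Which means the case has its own saddle point. How high is it?

A: The path through it has a barrier of 57.2 kcal/mol in electronic energy above the minimum at the reactant end of the path at ωB97M-V/def2-TZVP//B3LYP-D3(BJ)/def2-SVP in the gas phase. Between its ends lies a reaction energy of 30.6 kcal/mol in electronic energy between the minima at the two ends of the path at ωB97M-V/def2-TZVP//B3LYP-D3(BJ)/def2-SVP in the gas phase.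

B: Where on the path does the saddle point lie?

A: Located on that path, the transition state is late.

B: Then the geometry. How long are the two changing bonds across the class?

A: The card holds a median C1-N6 length of 1.72 Å at the transition states of the class and a median N2-C1 length of 1.75 Å.

B: And the estimates for this molecule?

A: For the forming bond, the class card's estimate of 1.73 Å for C1-N6 at the transition state, made without this reaction, came out 0.08 Å too long. For the breaking bond, the class card's estimate of 1.74 Å for N2-C1 at the transition state, made without this reaction, came out 0.05 Å too short.

B: Set the two calculated lengths side by side for me.

A: In the optimised saddle point, C1-N6 at the transition state, 1.65 Å, is shorter than N2-C1, 1.79 Å.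

B: Lengths of two different bonds say nothing yet about progress. On what scale is progress counted?

A: On bond orders: the bond orders are of Wiberg's kind, in the IAO basis, at B3LYP-D3(BJ)/def2-SVP.

B: Which of the two bonds has come further on that scale?

A: By that count, at the transition state, C1-N6 and N2-C1 are about equally far along.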